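Let us put the step on the board: `C[C@@H:1]1[O:7][C:6](=O)[CH2:3][CH:4]=[C:2]1c1cc(F)cc(F)c1>>C/[CH:1]=[C:2](\c1cc(F)cc(F)c1)[CH:4]=[CH2:3].O=[C:6]=[O:7]`.

The forecaster thought six electrons would move in a cyclic array, and it reasoned that the step should be pericyclic and concerted. The step drawn here, read from left to right, is a retro-hetero-Diels-Alder loss of carbon dioxide from a 3,6-dihydro-2-pyranone to a diene.

Let us read the drawing. The reactant is a ring of six atoms. C1 carries the ring oxygen O7 and a methyl group, and C2 carries the difluorophenyl group. C2 is doubly bonded to C4, and C3 is a methylene joined to the carbonyl carbon C6. Two bonds break, C3-C6 and C1-O7. C2-C1, C3-C4 and O7-C6 each rise to a double bond, C4-C2 drops to a single bond, and C6 leaves with its two oxygens as carbon dioxide.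

Now we follow the forecaster toward a number. The forecaster expected the methyl group and the aryl group to lower the barrier a little. It reasoned that the stability of carbon dioxide and the entropy of fragmentation would make the step strongly exergonic. The forecaster inferred a figure for the barrier from these points.

Then come the bonds at the saddle point. The forecaster argued that the polar carbon-oxygen bond should break more readily because its oxygen would leave inside the forming carbon dioxide. It expected that bond to be somewhat more stretched than the carbon-carbon bond. The forecaster judged that both bonds would be substantially but incompletely broken and that the diene would be partly formed. The forecaster concluded that the transition state would be central.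

We turn now to the calculation. The saddle point it locates has a single imaginary frequency of 466i cm-1. The next question on the board is its height. What follows is free energy (harmonic, 1 atm) at ωB97M-V/def2-TZVP on geometries from B3LYP-D3(BJ)/def2-SVP in the gas phase wherever nothing else is named, with each barrier counted from the reactant at its lowest located minimum. The calculation has a barrier in free energy (harmonic, 1 atm) above the reactant at its lowest located minimum at ωB97M-V/def2-TZVP//B3LYP-D3(BJ)/def2-SVP in the gas phase that comes to 40.3 kcal/mol. The blind forecast of 33.0 kcal/mol for the barrier in free energy (harmonic, 1 atm) above the reactant at its lowest located minimum at ωB97M-V/def2-TZVP//B3LYP-D3(BJ)/def2-SVP in the gas phase was 7.3 kcal/mol too low. Across the whole step we then write down a -12.0 kcal/mol reaction energy in free energy (harmonic, 1 atm) between the separate, relaxed molecules of the two sides at ωB97M-V/def2-TZVP//B3LYP-D3(BJ)/def2-SVP in the gas phase.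

Now we take the two breaking bonds one at a time. We begin with C3-C6 measuring 1.52 Å at the reactant end of the path and arrive at C3-C6 measuring 1.75 Å at the transition state. The forecast of 2.15 Å for C3-C6 was 0.40 Å too long. The other breaking bond starts with C1-O7 measuring 1.44 Å at the reactant end of the path and reaches C1-O7 measuring 2.19 Å at the transition state. The forecast of 2.05 Å for C1-O7 was 0.14 Å too short, which counts as a hit.

Lengths are one view of the saddle point, and electron counts give us another. The charges are IAO charges and the bond orders are of Wiberg's kind, in the IAO basis, at B3LYP-D3(BJ)/def2-SVP. For the two breaking bonds we note a C3-C6 bond order of 0.63 at the transition state and a C1-O7 bond order of 0.27. Around the carbon chain we can add a C3-C4 bond order of 1.28, a C2-C1 bond order of 1.39 and a C4-C2 bond order of 1.42. The departing carbon dioxide unit shows an O7-C6 bond order of 1.49. For the ring oxygen we note a charge of -0.34 e on O7 at the reactant end of the path and then a charge of -0.46 e on O7 at the transition state. For C1 the pair is a charge of 0.10 e on C1 at the reactant end of the path and a charge of 0.07 e on C1 at the transition state.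

The motion across the saddle point deserves a line of its own. C3-C6 makes up 62% of the stretching of the two breaking bonds in the imaginary mode, and C1-O7 makes up 38% of the stretching of the two breaking bonds in the imaginary mode.

How far has each bond come? C3-C6 stands at 34% of its change in bond order at the transition state, and C1-O7 stands at 71% of its change in bond order. Along the path C1-O7 changes before C3-C6. The two breaking bonds have made 52% of their change in bond order on average at the transition state. The blind forecast that the transition state would be central holds: this is a central transition state.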